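Which bonds have to be made and broken, atom label by atom label, in `CN(C)C(=O)[C:11]1=[CH:6][CH:13]=[CH:9][CH2:1][CH2:8]1.[CH2:4]=[CH2:12]>>CN(C)C(=O)[c:11]1[cH:6][cH:13][cH:9][cH:1][cH:8]1.[CH3:4][CH3:12]`?

As drawn, from left to right, this step is a transfer of two hydrogens from a dihydroarene to an alkene, drawn as one step. Two bonds form, H1-C4 and H8-C12, and two break, H1-C1 and C8-H8. H1 passes from C1 to C4, and H8 passes from C8 to C12.

What are the molecules on the left? `CN(C)C(=O)[C:11]1=[CH:6][CH:13]=[CH:9][CH2:1][CH2:8]1` is a six-membered carbon ring with a dimethylamide group on C11. The ring holds two double bonds, one between C11 and C6 and one between C13 and C9. C1 and C8 are neighbours in the ring, and each carries two hydrogens. C8 is bonded to C11, and C1 is bonded to C9. The partner, `[CH2:4]=[CH2:12]`, is ethene: C4 and C12 are joined by a double bond, and each bears two hydrogens.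

What stands on the right? `CN(C)C(=O)[c:11]1[cH:6][cH:13][cH:9][cH:1][cH:8]1` is a benzene ring with the dimethylamide group on C11, and C1-C8 gains double-bond character.

The second product, `[CH3:4][CH3:12]`, is ethane. C4-C12 drops to a single bond, and C4 and C12 each bear three hydrogens, H1 among them on C4 and H8 among them on C12.

Each reaction energy is taken between the separate, relaxed molecules of the two sides; all energies are electronic energies in the gas phase; the geometries come from B3LYP-D3(BJ)/def2-SVP and stay the same at both levels. For this step the calculation gives a reaction energy of -40.2 kcal/mol at M06-2X/def2-TZVP and of -39.3 kcal/mol at ωB97M-V/def2-TZVP; that is a shift of +0.9 kcal/mol. For this class (42 counted steps), the same change of level shifts the reaction energy by +0.6 kcal/mol in the median, by +0.4 kcal/mol to +0.8 kcal/mol in eight of ten; among those counted, this step lies over that span. Given a further step of the class, add 0.6 kcal/mol to the value at M06-2X/def2-TZVP, and the result estimates that step's reaction energy at ωB97M-V/def2-TZVP, usually to within 0.2 kcal/mol, as far as that span reaches from the median; the margin tells how well the one level can stand in for the other in this class, not how accurate either is. This step by the rule: -40.2 kcal/mol plus 0.6 kcal/mol comes to -39.6 kcal/mol; at ωB97M-V/def2-TZVP the calculation gives -39.3 kcal/mol; the two values lie 0.3 kcal/mol apart, outside the margin.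

How often such an estimate holds was counted on some computed cases of the class; for further cases it may hold less often.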